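Start with the groups that sit on the reacting atoms in `CC(C)[C:8]#[N+:2][O-:1].C/[CH:5]=[CH:3]/Br>>CC(C)[C:8]1=[N:2][O:1][C@@H:5](C)[C@@H:3]1Br`. As drawn, from left to right, this step is a 1,3-dipolar cycloaddition of a nitrile oxide to an alkene.

On the nitrile oxide, an isopropyl group sits on C8, the carbon end of the chain C8, N2, O1. C8 carries no other substituent and is joined to N2 by a triple bond. N2 is drawn with a positive formal charge and O1 with a negative one, and O1 bears nothing beyond N2. The alkene is drawn trans: C5 carries a methyl group and a hydrogen, C3 carries a bromine and a hydrogen, and the methyl group and the bromine stand on opposite sides of the C3-C5 double bond.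

Two bonds form. The carbon end of the nitrile oxide bonds to the carbon with the bromine, which gives C8-C3. The oxygen end bonds to the carbon with the methyl group, which gives O1-C5. The C3-C5 double bond drops to a single bond, and C8-N2, drawn triple on the left, is drawn double on the right. The bonds to the isopropyl group, the methyl group and the bromine stay as they are on both sides of the arrow.

The product has a new five-membered ring made of C8, N2, O1, C5 and C3, drawn with no formal charges. C8 bears the isopropyl group, C3 the bromine and a hydrogen, and C5 the methyl group and a hydrogen, with C3 and C5 drawn as stereocentres.

Electronic energies in the gas phase, barriers from the separated molecules; both levels on geometries from B3LYP-D3(BJ)/def2-SVP.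

This step's barrier reads 8.7 kcal/mol at B3LYP-D3(BJ)/def2-SVP and 11.6 kcal/mol at B3LYP-D3(BJ)/def2-TZVP, a move by +2.9 kcal/mol.

Over 1,453 steps of the class, computed alike, that change has a median of +2.9 kcal/mol; its middle eight tenths run from +2.1 kcal/mol to +4.0 kcal/mol: this step lies inside that span.

For a next step of this class computed alike: add the class's median to the barrier at B3LYP-D3(BJ)/def2-SVP and allow for 1.1 kcal/mol: so near the sum came to the barrier at B3LYP-D3(BJ)/def2-TZVP in eight of ten or more of these steps.

On this step itself 8.7 kcal/mol with the median added gives 11.6 kcal/mol, 0.0 kcal/mol from the 11.6 kcal/mol at B3LYP-D3(BJ)/def2-TZVP: within that allowance.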